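A: Start with what the forecaster could see. It had the two structures, `C=C(C)[c:2]1[n:8][c:7](C)[n:9]o1` and `C=C(C)C12N=C(C)N1O2`, the list of bonds that change, and the level and medium. It saw no energy, no distance and no bond order from the calculation.

B: And what do the drawings alone say?

A: The reactant is a five-membered ring of two carbons, two nitrogens and one oxygen. C2 carries the isopropenyl group, C7 carries a methyl group. Across the ring, C2-N9 forms. Nothing breaks. The product has a three-membered ring fused to a four-membered ring along that new bond.

B: How did the reasoning go from there to a barrier?

A: The forecaster reasoned that the flat ring would give up all its delocalised electrons. It reasoned that the fused small rings of the product would be costly as well. The isopropenyl group was thought to offer no help to C2, and the methyl group on C7 was thought to be a spectator. From this the forecaster expected a very large barrier.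

B: And the place of the transition state along the way?

A: The forecaster argued that the product should lie very high, and that the new bond would be the only stabilising element. The forecaster concluded that the transition state would be late, with the ring already puckered. The C2-N9 distance it guessed was chosen to suit such a late point.

B: Then the geometry. Where does the new bond stand at the saddle point?

A: The calculation gives a C2-N9 distance of 1.80 Å at the transition state, and the same contact ends as a C2-N9 distance of 1.46 Å at the product end of the path. The reacting atoms form a ring of three atoms there, and the mode across the saddle has a single imaginary frequency of 612i cm-1.

B: How far is the bond made, in terms of bond order?

A: A word on definitions: bond orders are Wiberg bond orders in the IAO basis and charges are IAO charges, at B3LYP-D3(BJ)/def2-SVP. The calculation gives a C2-N9 bond order of 0.44 at the transition state, and C2-N9 has covered 42% of the way to its product bond order. Around the ring it finds a C7-N8 bond order of 1.61 and a C7-N9 bond order of 1.12.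

B: Is there any sequence among these changes?

A: According to the calculation, along the path the bonds change in one stage.

B: Do the charges on the two joining atoms move?

A: The calculation starts from C2 with a charge of 0.31 e at the reactant end of the path and N9 with a charge of -0.15 e. At the saddle point it has C2 with a charge of 0.50 e at the transition state and N9 with a charge of -0.30 e.

B: Now the energies. On what footing?

A: For everything that comes now, energies are given in electronic energy at ωB97M-V/def2-TZVP//B3LYP-D3(BJ)/def2-SVP in the gas phase, unless something else is named, and a barrier is counted from the minimum at the reactant end of the path. The calculation gives a barrier of 85.0 kcal/mol in electronic energy above the minimum at the reactant end of the path at ωB97M-V/def2-TZVP//B3LYP-D3(BJ)/def2-SVP in the gas phase. For the whole step it gives a reaction energy of 73.1 kcal/mol in electronic energy between the minima at the two ends of the path at ωB97M-V/def2-TZVP//B3LYP-D3(BJ)/def2-SVP in the gas phase.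

B: Take the verdicts one at a time. The distance?

A: On the new bond: the blind forecast of 1.75 Å for C2-N9 at the transition state came out 0.05 Å too short, which counts as a hit.

B: The character of the transition state?

A: On its position: the blind forecast that the transition state would be late does not hold: the transition state is central.

B: And the height?

A: On the barrier: the blind forecast of 68.0 kcal/mol for the barrier in electronic energy above the minimum at the reactant end of the path at ωB97M-V/def2-TZVP//B3LYP-D3(BJ)/def2-SVP in the gas phase came out 17.0 kcal/mol too low.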